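The bonds to be made in `C/[N:9]=[N+:6](\C)[N-:3]c1ccc(Br)cc1.Cl[C:2]#[CH:1]>>C[N:9]1[N:6](C)[N:3](c2ccc(Br)cc2)[C:2](Cl)=[CH:1]1` are N9-C1 and N3-C2, each joining an end nitrogen of one molecule to a carbon of the other, and none has to be broken outright. One reactant is an open chain of three nitrogens, N9, N6 and N3, drawn with a double bond between N9 and N6, a single bond between N6 and N3, a positive formal charge on N6 and a negative formal charge on N3. Each of N9 and N6 carries a methyl group, and N3 carries a phenyl ring with bromine para to the nitrogen. The other reactant is chloroacetylene, an alkyne in which C2 carries the chlorine and C1 carries the hydrogen. In the product, N9-N6 drops to a single bond and C1-C2 drops to a double bond. New in the product is a neutral ring of five atoms, closed through both new bonds: the formal charges on N6 and N3 are gone, each of the three nitrogens now has three single bonds, and C1 and C2 are each bonded to one ring nitrogen.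

Of this reaction's class 47 reactions are computed by us and summarised on a card (the numbers of one class's reactions, counted together); each is, as drawn, a 1,3-dipolar cycloaddition of an azimine to an alkyne; these reactions all pair an azimine that bears methyl groups on its middle nitrogen and one end nitrogen and a group on the other, with a terminal alkyne; where a reaction has more than one path, the card counts the one that bonds the substituted carbon of the alkyne to the end nitrogen of the dipole that bears no methyl group; in all they have 15 to 19 non-hydrogen atoms. Energies are electronic energies at ωB97M-V/def2-TZVP//B3LYP-D3(BJ)/def2-SVP in the gas phase; a barrier counts from the separated molecules. 15.1 kcal/mol is the card's median barrier, and 11.3 kcal/mol to 17.7 kcal/mol holds eight of ten of its barriers. With each member left out in turn, the median of the others misses its barrier by 2.4 kcal/mol on the mean and comes within two kcal/mol for 51% of them. This reaction's own estimate, made without it, is 15.0 kcal/mol. Computed, this reaction's barrier comes to 15.8 kcal/mol. This barrier lies inside the span in which eight of ten of the card's barriers lie. By 0.8 kcal/mol the estimate is too low: a miss smaller than the card's mean error, 2.4 kcal/mol. At the saddle point, the card has N9-C1 between 1.96 Å and 2.06 Å in eight of ten reactions and estimates 2.01 Å; calculated: 2.04 Å; the card has N3-C2 between 2.24 Å and 2.46 Å in eight of ten reactions and estimates 2.33 Å; calculated: 2.31 Å. Of the two forming bonds, estimate and calculation have the same one as the longer: N3-C2.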